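I start with what sits on the reacting atoms. In `CCC/[C:9](C)=[S+:5]/[O-:6]` C9 carries a methyl group and a propyl chain, and it is double-bonded to S5. S5 carries the formal plus charge. O6 is bonded to S5 and carries the formal minus charge. So S5 stands between C9 and O6, and the chain C9, S5, O6 has two open ends. In `C[C:2]#[CH:3]` C2 carries a methyl group and C3 carries one hydrogen atom. C2 and C3 are joined by a triple bond. The whole step as drawn is `CCC/[C:9](C)=[S+:5]/[O-:6].C[C:2]#[CH:3]>>CCC[C@:9]1(C)[S:5][O:6][C:2](C)=[CH:3]1`. The step drawn here, read from left to right, is a 1,3-dipolar cycloaddition of a sulfine (a thiocarbonyl oxide) to an alkyne.

Now I count what must change. C9-C3 forms. O6-C2 forms. Those are the two new bonds. So the carbon with the hydrogen atom pairs with C9, and the carbon with the methyl group pairs with O6. C9-S5 drops to a single bond. C3-C2 is drawn triple in the alkyne and double in `CCC[C@@:9]1(C)[CH:3]=[C:2](C)[O:6][S:5]1`. The ring in that drawn molecule holds five atoms: C9, S5, O6, C2 and C3. C9 keeps its methyl group and its propyl chain, and it now has four single bonds. C2 keeps its methyl group and C3 keeps its hydrogen atom. Both formal charges are gone from the drawing on the right.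

I have the structures. Now I want the heights and the positions along the path. I fix the terms here: what follows is electronic energy at B3LYP-D3(BJ)/def2-SVP in the gas phase wherever nothing else is named, with each barrier counted from the complex of the two partners. The charges are IAO charges and the bond orders are of Wiberg's kind, in the IAO basis.

I look at the pair C9-C3 and O6-C2. At 2% of the stretch of the path in which the bonds change the electronic energy at B3LYP-D3(BJ)/def2-SVP in the gas phase is 12.6 kcal/mol above the complex of the two partners, with C9-C3 at 2.56 Å (bond order 0.07), O6-C2 at 2.59 Å (0.05).

Where does the transition state lie? The transition state lies at 34% of the stretch of the path in which the bonds change. Judged by how far the bond changes have come, the transition state is early.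

How high is it? The climb comes out as a 21.3 kcal/mol barrier in electronic energy above the complex of the two partners at B3LYP-D3(BJ)/def2-SVP in the gas phase. Beside it stands a 27.9 kcal/mol barrier in electronic energy above the complex of the two partners at ωB97M-V/def2-TZVP//B3LYP-D3(BJ)/def2-SVP in the gas phase.

Along the path the bonds change in one stage.

I turn to C9, C3, O6 and C2 again, on the other side of the transition state. At 98% of the stretch of the path in which the bonds change the electronic energy at B3LYP-D3(BJ)/def2-SVP in the gas phase is 39.2 kcal/mol below the complex of the two partners, with C9-C3 at 1.57 Å (bond order 0.97), O6-C2 at 1.46 Å (0.97).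

The point at 98% of that stretch is not the path's end: its energy stands 14.0 kcal/mol above the minimum at the product end of the path. The full path carries a reaction energy in electronic energy between the minima at the two ends of the path at B3LYP-D3(BJ)/def2-SVP in the gas phase that comes to -53.2 kcal/mol. Oxidised sulfur needs a larger basis than def2-SVP. With the geometries unchanged, a better level, ωB97M-V/def2-TZVP, gives this step a reaction energy of -45.2 kcal/mol.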